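`c1ccc(-c2ccc3c(c2)C[C@H]([C:6](c2ncco2)=[O:2])C3)cc1.[RuH2:5]<-1<-2(<-[C-]#[O+])<-[NH:3](CC[P]2(C)C)CC[P]1(C)C`

Next to Ru5 sit the hydride H5, a second hydride and the amine nitrogen N3, which carries its hydrogen H3. The partner is a ketone: its carbonyl carbon C6, double-bonded to O2, joins an oxazole ring to an indane ring system that bears a phenyl group. Here is the step: `c1ccc(-c2ccc3c(c2)C[C@H]([C:6](c2ncco2)=[O:2])C3)cc1.[RuH2:5]<-1<-2(<-[C-]#[O+])<-[NH:3](CC[P]2(C)C)CC[P]1(C)C>>c1ccc(-c2ccc3c(c2)C[C@H]([C@H:6](c2ncco2)[O-:2])C3)cc1.[RuH+:5]<-1<-2(<-[C-]#[O+])<-[P](C)(CC[NH:3]2CC[P]1(C)C)C`. In the drawing an arrow marks a bond for which the ligand gives both electrons. In kind, the step is a hydride transfer from ruthenium to a carbonyl carbon, which gives an ion pair. In the starting complex Ru5 bears carbon monoxide and an amine pincer with two dimethylphosphino arms. OrbMol v2 (a neural network potential) yielded the energies and structures. As the drawing has it, C6-H5 forms while Ru5-H5 breaks. This is a single step of the cycle, from a complex taken as already formed. In the end drawing, O2 carries a negative charge, Ru5 carries a positive one, and C6 has become a stereocentre beside the one already drawn in the indane ring. The second hydride remains on Ru5.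

The drawing still leaves several questions open. Do the ketone and the ruthenium complex begin apart? The two drawn molecules make up one complex at the start. Does H5 part from the metal completely once it sits on C6? Though it is not drawn, at the end H5 is still held by Ru5 as well. What becomes of H3 on N3? H3 stays on N3, and at the end it holds O2 in an ion pair, and its own move was not followed. What can be said of the shape at the two ends of the step? Bond lengths at the start and the end are left out, as too few were checked.

How far has H5 travelled on its way from Ru5 to C6? At the top of the barrier C6-H5 comes to 1.65 Å, and at the top of the barrier Ru5-H5 comes to 1.75 Å. What path does it take across that gap? The angle Ru5-H5-C6 is 138° at the top of the barrier. What has happened to the carbonyl by then? O2-C6 measures 1.24 Å at the top of the barrier. And how does the amine side look at that moment? N3-H3 is 1.03 Å at the top of the barrier, and at the top of the barrier O2···H3 reads 1.96 Å. The angle N3-H3-O2 measures 149° at the top of the barrier, and Ru5-N3 is 2.19 Å at the top of the barrier.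

Now for the energies. OrbMol v2 approximates ωB97M-V/def2-TZVPD; a small network taught at this level on similar steps corrected its electronic energies. One caution goes with them: the electronic energies hold no zero-point energy, while a hydrogen moves in this step. The zero is the starting minimum, in gas-phase electronic energy. The path from the ketone complex makes a climb of 3.8 kcal/mol to the saddle point. The start is one located arrangement of the partners, in one conformer, which need not be the lowest. Where does the final form lie on the same scale? The end lies at -0.6 kcal/mol against the start, which counts as level.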